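`O=c1o[cH:5][cH:4][c:6](C(F)(F)F)[cH:3]1.FC(F)(F)[C:7]#[CH:2]>>O=C1O[C@H:5]2[CH:4]=[C:6](C(F)(F)F)[C@@H:3]1[CH:2]=[C:7]2C(F)(F)F`

`C[c:6]1[cH:4][cH:5]oc(=O)[cH:3]1.FC(F)(F)[C:7]#[CH:2]>>C[C:6]1=[CH:4][C@@H:5]2OC(=O)[C@H:3]1[CH:2]=[C:7]2C(F)(F)F`

Each of the two reactions drawn here, read from left to right, is a Diels-Alder reaction of a 2-pyrone with an alkyne.

In the trifluoromethyl member and the methyl member alike, the alkyne is the same molecule: C2 is its terminal carbon and bears a hydrogen, and C7 bears a trifluoromethyl group. The ring partner in both members is a pyrone, a six-membered unsaturated lactone. Around that ring run the carbonyl carbon, the ring oxygen, C5, C4, C6 and C3, with C3 bonded back to the carbonyl carbon. C3 and C5 are the termini of the diene, and C4 and C6 are its interior carbons. In both members two bonds form, C3-C2 and C5-C7, and no bond breaks. C3-C6 and C4-C5 drop to single bonds, C6-C4 rises to a double bond, and C2-C7 drops to a double bond. The one group that is changed stands on C6: a trifluoromethyl group in the trifluoromethyl member, a methyl group in the methyl member. C6 forms neither new bond; it is bonded directly to C3, one end of the new bond C3-C2, and C4 stands between it and C5. Each product is a bridged bicyclic lactone with C3 and C5 as bridgeheads, joined by the carbonyl carbon and ring oxygen, by C6-C4 and by C2-C7. The product of the trifluoromethyl member carries a trifluoromethyl group on both C6 and C7; that of the methyl member carries a methyl group on C6 and a trifluoromethyl group on C7.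

Gaps of 1.0 kcal/mol or less are left uncalled; each structure is the one optimised in the gas phase, and the solvent model is laid on it by a single point; the zero of both barriers is the separated molecules; every barrier below is an electronic energy at B3LYP-D3(BJ)/def2-SVP. The barriers in the gas phase are 14.2 kcal/mol for the trifluoromethyl member and 15.3 kcal/mol for the methyl member; between the two lies a gap of 1.1 kcal/mol, the trifluoromethyl member being the lower. For the trifluoromethyl member the barrier in a conductor-like polarizable continuum model of acetonitrile is 14.8 kcal/mol, for the methyl member it is 16.3 kcal/mol; the gap is 1.5 kcal/mol, and the lower barrier is the trifluoromethyl member's. The barriers move by +0.6 kcal/mol for the trifluoromethyl member and by +1.0 kcal/mol for the methyl member between the gas phase and the conductor-like model of acetonitrile; the gap, the methyl member's barrier less the trifluoromethyl member's, goes from +1.1 kcal/mol to +1.5 kcal/mol: a move of 0.4 kcal/mol. Over 533 counted pairs, made of 315 reactions of this class, a single barrier moves by a median of 1.2 kcal/mol, the gap of a pair by a median of 0.5 kcal/mol, signs left aside; eight of ten gaps keep within 0.9 kcal/mol; of the 344 pairs whose gap is called in the gas phase, the order is kept in the conductor-like model of acetonitrile by 308, turned round by none and too close to call for 36; this pair is among those counted. With a further pair of the class in view, the gap in the conductor-like model of acetonitrile is usually found within 0.9 kcal/mol of the gap in the gas phase; a barrier by itself moves by 1.2 kcal/mol in the median, at least twice as far as a gap (0.5 kcal/mol); none of these numbers says how accurate the continuum model is. This pair's gap moves by 0.4 kcal/mol, within the 0.9 kcal/mol that eight of ten keep; the pair's order holds: the trifluoromethyl member has the lower barrier in the gas phase and in the conductor-like model of acetonitrile.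

How often such an estimate holds was counted on some computed cases of the class; for further cases it may hold less often.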